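Here is `[C:2]([CH:6](Cl)Cl)([NH:3][c:5]1nc(C(=O)Nc2nc(n(c2)C)C(=O)NCCN(C)C)n(c1)C)=[O:4]`, molecule A, the opening of my answer to your question: which of these amides turns over the lower barrier? Start at the dimethylamino end. An ethyl chain leads to an amide nitrogen, and that amide's carbonyl sits on an imidazole ring with a methyl group on a ring nitrogen. A further amide links this ring to a second methylated imidazole. There the ring carbon C5 carries N3, which holds H3 and is bonded to the carbonyl carbon C2. C2 holds O4 and C6, and C6 bears both chlorines.

Now take `[NH:10]([c:11]1cccc(O)c1)[C:9](=[O:8])[C@@H](C)n1c([N+]([O-])=O)cnc1C`, molecule B, and walk in from its imidazole end. That ring carries a methyl group and a nitro group, and a ring nitrogen is bonded to a stereocentre carrying a methyl group. The stereocentre is bonded to the carbonyl carbon C9, which holds O8 and N10. N10 holds H10 and the benzene carbon C11, and the benzene ring has a hydroxyl group at a meta position.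

At the moving part, both drawings show a carbonyl carbon bonded to a nitrogen that holds a hydrogen and an aromatic ring carbon. The step, each time, is a turn about the carbon-nitrogen bond in an N-aryl amide. The neighbours differ: C6 is a dichloromethyl carbon where B has its stereocentre, and C5 belongs to an imidazole where C11 belongs to a benzene ring. The neural network potential OrbMol v2 gave energies and coordinates.

Take the dichloro amide first. The side of O4 of molecule A is held by C5 in the first minimum and by H3 in the second minimum. C2-N3 of molecule A goes from 1.35 Å in the first minimum to 1.44 Å in the transition state and to 1.37 Å in the second minimum. C5-N3 of molecule A turns as well on the way, and a turn about C2-C6 of molecule A comes with the motion.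

Now the hydroxyphenyl amide. The side of O8 of molecule B is held by C11 in the first minimum and by H10 in the second minimum. At the transition state C9-N10 of molecule B comes to 1.43 Å; it is 1.36 Å in the first minimum and 1.37 Å in the second minimum. The group joined through N10-C11 of molecule B turns as well.

OrbMol v2 imitates ωB97M-V/def2-TZVPD. Next come the energies. Gas-phase electronic energy is meant, measured from the starting minimum. The calculation gives a saddle point 21.6 kcal/mol above the start for molecule A and a climb of 14.4 kcal/mol to the saddle point for molecule B. A single starting conformer stands behind each barrier. The second minimum of molecule A sits 5.9 kcal/mol above the first. The second minimum of molecule B sits 4.1 kcal/mol above the first. Molecule B passes over a barrier 7.2 kcal/mol lower than that of molecule A. Keep that gap beside the drawings before you credit it to the axis alone. The molecules differ in more than the groups next to the axis. Molecule A ends in a dimethylamino chain and holds a second imidazole ring with its own amide, while molecule B carries a nitro group and a hydroxyl group. Each molecule has one located transition state here, and more may exist.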